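`CC(C)(C1CCCC1)[c:2]1[n:5][s:6][c:3](=O)[o:9]1`

Take nothing on trust and begin with the drawing. C2 bears a quaternary carbon, and that carbon carries two methyl groups and a cyclopentyl ring. C3 bears a carbonyl oxygen and is bonded to S6 and O9. The five-membered ring runs from C2 through N5 and S6 to C3, and O9 closes it back to C2. The whole step as drawn is `CC(C)(C1CCCC1)[c:2]1[n:5][s:6][c:3](=O)[o:9]1>>CC(C)(C1CCCC1)[C:2]#[N+:5][S-:6].O=[C:3]=[O:9]`. The step drawn here, read from left to right, is a loss of carbon dioxide from a 1,3,4-oxathiazol-2-one to a nitrile sulfide.

What must happen can be read from the two sides. C2-O9 breaks and S6-C3 breaks. On the right, C2 and N5 share a triple bond, N5 carries the positive charge and S6 the negative one, and C3 and O9 sit in carbon dioxide.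

What would one predict from these structures alone? The forecaster reasoned that the cost of breaking up the ring and making a high-energy dipole would govern the barrier. It reasoned that the release of carbon dioxide would offset this cost. The forecaster judged S6-C3 to be weaker and more polarizable than C2-O9. It reasoned that sulfur could carry the negative charge developing in the dipole. It expected S6-C3 to lengthen first and C2-O9 to follow. The forecaster reasoned that both bonds must stretch before the electronic structure of the products can emerge, so the transition state should lie in the central region of the path. It expected a single transition state with no intermediate.

Now for the test of all this. The level is B3LYP-D3(BJ)/def2-SVP in the gas phase and the energies are given in electronic energy, unless something else is named; a barrier is counted from the minimum at the reactant end of the path. By bond order is meant the Wiberg bond order in the IAO basis.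

Where do C2-O9 and S6-C3 stand on the way up? 26% into the stretch of the path in which the bonds change, the electronic energy at B3LYP-D3(BJ)/def2-SVP in the gas phase stands at 23.9 kcal/mol above the minimum at the reactant end of the path; C2-O9 is 1.80 Å long (bond order 0.59), S6-C3 is 1.99 Å long (0.78).

Which of these two bonds moves ahead along the path? The blind forecast that S6-C3 would change before C2-O9 along the path does not hold: along the path S6-C3 lags behind C2-O9. C2-O9 reaches half of its change at 30% of the stretch of the path in which the bonds change, and S6-C3 reaches half of its change at 49% of that stretch.

Where on that stretch does the saddle point lie? The transition state comes at 47% of that stretch. The blind forecast that the transition state would be central does not hold: judged by how far the bond changes have come at the transition state, 62% on average (under 40% early, over 60% late), the transition state is late; the per cent of the stretch says where it lies on the way, which is another measure.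

How high is that saddle point, and does the answer survive a second method? The calculation gives a 36.1 kcal/mol barrier in electronic energy above the minimum at the reactant end of the path at ωB97M-V/def2-TZVP//B3LYP-D3(BJ)/def2-SVP in the gas phase. Beside it stands a 30.3 kcal/mol barrier in electronic energy above the minimum at the reactant end of the path at B3LYP-D3(BJ)/def2-SVP in the gas phase. The blind forecast of 32.0 kcal/mol for the barrier in electronic energy above the minimum at the reactant end of the path at B3LYP-D3(BJ)/def2-SVP in the gas phase came out 1.7 kcal/mol too high, which counts as a hit.

On the shape of the path: the blind forecast that the path would run in one stage holds: the path runs in one stage.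

And how do C2-O9 and S6-C3 stand just beyond the saddle point? 50% into the stretch of the path in which the bonds change, the electronic energy at B3LYP-D3(BJ)/def2-SVP in the gas phase stands at 30.2 kcal/mol above the minimum at the reactant end of the path; C2-O9 is 2.11 Å long (bond order 0.21), S6-C3 is 2.20 Å long (0.51).

At 50% of that stretch the path is not yet at its end: the energy there lies 22.3 kcal/mol above the minimum at the product end of the path. The step as a whole has a reaction energy in electronic energy between the minima at the two ends of the path at B3LYP-D3(BJ)/def2-SVP in the gas phase that comes to 7.9 kcal/mol.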